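`Cl[C:1](=[CH2:5])[CH:2]=[O:8].C1C[CH:7]=[CH:6]1`

What happens to C5-C6 and O8-C7, and to the other bonds that have to be made and broken, in `Cl[C:1](=[CH2:5])[CH:2]=[O:8].C1C[CH:7]=[CH:6]1>>Cl[C:1]1=[CH:2][O:8][C@@H:7]2CC[C@@H:6]2[CH2:5]1`?

The step drawn here, read from left to right, is a hetero-Diels-Alder reaction of a heterodiene with an alkene.

Let us take the bonds by their labels. Two bonds form, C5-C6 and O8-C7, and each joins one molecule to the other. Four bonds change order as drawn: C5-C1 drops to a single bond, C2-O8 drops to a single bond, C6-C7 drops to a single bond, and C1-C2 rises to a double bond.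

Now the two molecules. The heterodiene `[CH2:5]=[C:1](Cl)[CH:2]=[O:8]` is a chain of four atoms, O8, C2, C1 and C5, with double bonds between O8 and C2 and between C1 and C5. C2 is an aldehyde carbon bearing one hydrogen, C1 bears the chlorine, and C5 is a methylene end. The alkene `[CH:7]1=[CH:6]CC1` is cyclobutene, a ring of four carbons. C6 and C7 are its two doubly bonded atoms, each bearing one hydrogen, and its other two ring atoms are methylene groups that take part in no bond change.

The product has a new six-membered ring of C1, C2, O8, C7, C6 and C5, fused to the four-membered ring along C6-C7. In it C1 bears the chlorine and C2 bears its hydrogen and O8, while C5 is a methylene group linking C1 to C6. C6 and C7 each bear one hydrogen, and C7 also bears O8.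

At the saddle point the reacting atoms form a ring of six atoms, and the transition state is endo.

Electronic energies in the gas phase, barriers from the separated molecules; both levels on geometries from B3LYP-D3(BJ)/def2-SVP. Between B3LYP-D3(BJ)/def2-SVP and ωB97M-V/def2-TZVP this step's barrier moves by +6.9 kcal/mol: from 11.9 kcal/mol to 18.8 kcal/mol. Among the 153 steps of its class computed alike the median move is +7.1 kcal/mol; between +6.2 kcal/mol and +8.0 kcal/mol lie eight of ten: this step lies inside that span. Add the class's median to a barrier at B3LYP-D3(BJ)/def2-SVP: in eight of ten or more of these steps the sum lay within 0.9 kcal/mol of the barrier at ωB97M-V/def2-TZVP; on a next step of the class allow for as much. On this step itself 11.9 kcal/mol with the median added gives 19.0 kcal/mol, 0.2 kcal/mol from the 18.8 kcal/mol at ωB97M-V/def2-TZVP: within that allowance.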